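Begin at the reactant end of the path, where every bond still stands as drawn, and trust only what the drawing carries: `COC(OC)/[C:7](=[N:3]\C)[C:1](C)=[N+:9]=[N-:4]>>COC(OC)[c:7]1[n:3](C)[n:4][n:9][c:1]1C`. As drawn, from left to right, this step is a ring closure of an alpha-diazoimine to a 1,2,3-triazole. Read the left side atom by atom. C7 bears a carbon with two methoxy groups and is double-bonded to N3. N3 carries a methyl group. C1 is bonded to C7, carries a methyl group of its own and is double-bonded to N9. N9 is double-bonded in turn to N4. The formal positive charge stands on N9, and the formal negative charge stands on N4, the terminal atom of the chain. N3 and N4 share no bond on this side of the arrow.

Now the right side. The molecule drawn there holds a five-membered ring of two carbons and three nitrogens, with a methyl group on one ring carbon, a methyl group on one ring nitrogen, and the carbon with its two methoxy groups on the remaining ring carbon. The bond drawn as forming is N3-N4. C7-C1, N3-C7 and N9-N4 lie in that ring as well. A sceptic accepts the two ends of the arrow and asks about the way between them. Energies and bond orders have to come from the calculation. The level is B3LYP-D3(BJ)/def2-SVP in the gas phase and the energies are given in electronic energy, unless something else is named; a barrier is counted from the minimum at the reactant end of the path. The charges are IAO charges and the bond orders are of Wiberg's kind, in the IAO basis.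

Keep the eye on N3 and N4. Where does the transition state lie? The transition state lies at 21% of the stretch of the path in which the bonds change. Judged by how far the bond changes have come, the transition state is early. The path has a single stage. How high is that transition state? The calculation gives a barrier of 4.5 kcal/mol in electronic energy above the minimum at the reactant end of the path at B3LYP-D3(BJ)/def2-SVP in the gas phase. Beside it stands a barrier of 6.3 kcal/mol in electronic energy above the minimum at the reactant end of the path at ωB97M-V/def2-TZVP//B3LYP-D3(BJ)/def2-SVP in the gas phase.

Back to the atoms. How long is N3-N4 at the next point worth checking? 25% into the stretch of the path in which the bonds change, the electronic energy at B3LYP-D3(BJ)/def2-SVP in the gas phase stands at 4.5 kcal/mol above the minimum at the reactant end of the path; N3-N4 is 2.36 Å long (bond order 0.27). The pair to hold to account stays N3 and N4. Is N3-N4 a bond at all by the close of the stretch? 99% into that stretch the energy stands at -24.4 kcal/mol; N3-N4 is 1.42 Å long (bond order 1.18). Note that at 99% of that stretch the path is not yet at its end: the energy there lies 6.5 kcal/mol above the minimum at the product end of the path. The calculation finds a reaction energy in electronic energy between the minima at the two ends of the path at B3LYP-D3(BJ)/def2-SVP in the gas phase that comes to -30.9 kcal/mol.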